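`N#C[C:3]([CH:5]=[CH2:1])=[CH2:8].C[C:7](c1ccccc1)=[S:6]`

Student: If the phenyl group on C7 is swapped for a cyclopropyl group, what happens to this ring closure?

Tutor: What does that one group on C7 do to the barrier and to the transition state? Begin with the drawing of the phenyl member: `N#C[C:3]([CH:5]=[CH2:1])=[CH2:8].C[C:7](c1ccccc1)=[S:6]>>C[C@@:7]1(c2ccccc2)[CH2:1][CH:5]=[C:3](C#N)[CH2:8][S:6]1`. The diene `[CH2:1]=[CH:5][C:3](=[CH2:8])C#N` carries a cyano group on C3, with methylene ends at C1 and C8. Its partner `C[C:7](=[S:6])c1ccccc1` carries a methyl group and the phenyl group on C7, and C7 is double-bonded to S6. Two bonds form, C1-C7 and C8-S6, and a six-membered ring closes. In the drawn product, C7-S6, C1-C5 and C3-C8 drop to single bonds and C5-C3 rises to a double bond.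

The cyclopropyl member uses the same diene, with `C[C:7](=[S:6])C1CC1` as its partner. The group that varies stands directly on C7, an atom of a forming bond. Three questions are open. How high is the barrier with each group? Which new bond has come further at each transition state? What charge sits on the atoms of the new bonds?

Energies need a convention. The setting, unless another is named: electronic energy, ωB97M-V/def2-TZVP//B3LYP-D3(BJ)/def2-SVP, the gas phase, with a barrier measured from the separated molecules. In the calculation, going from the cyclopropyl member to the phenyl member lowers the barrier in electronic energy above the separated molecules at ωB97M-V/def2-TZVP//B3LYP-D3(BJ)/def2-SVP in the gas phase by 2.1 kcal/mol, from 14.5 kcal/mol to 12.4 kcal/mol.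

Now for the transition states, where one more convention applies: by bond order is meant the Wiberg bond order in the IAO basis, by charge the IAO charge, at B3LYP-D3(BJ)/def2-SVP. Each member has an endo transition state, with the reacting atoms in a ring of six. The varied group stands on C7, and the bond to ask about is C1-C7, then its partner bond C8-S6. Computed for the phenyl member, C8-S6 is further along than C1-C7 at the transition state of the phenyl member. How evenly do the two bonds change? Here the calculation has the synchronicity at the transition state of the phenyl member, 0.60, is smaller than that at the transition state of the cyclopropyl member, 0.89.

How far along the path does each transition state stand? The optimised structures place it clearly: the transition state is early in both members. Turning to the mean progress, the two members are about the same in the mean share of their change in bond order that the two forming bonds have made, the charge on C1 and the charge on C7, all at the transition state.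

Where does the step end? With the ring closed, the reaction energy in electronic energy between the separate, relaxed molecules of the two sides at ωB97M-V/def2-TZVP//B3LYP-D3(BJ)/def2-SVP in the gas phase for the cyclopropyl member, -37.2 kcal/mol, is higher than that for the phenyl member, -40.1 kcal/mol. A second pair of barriers stands beside the first: the barrier in electronic energy above the separated molecules at B3LYP-D3(BJ)/def2-SVP in the gas phase for the phenyl member, 5.0 kcal/mol, is lower than that for the cyclopropyl member, 7.9 kcal/mol.

What remains is the new bond C8-S6, one atom at a time. At its carbon end, the charge on C8 at the transition state of the phenyl member, -0.25 e, is more negative than that at the transition state of the cyclopropyl member, -0.22 e. At its sulfur end, the charge on S6 at the transition state of the phenyl member, 0.01 e, is more positive than that at the transition state of the cyclopropyl member, -0.09 e.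

Does the charge on S6 go along with the barrier here?

In this pair the lower barrier in electronic energy above the separated molecules at ωB97M-V/def2-TZVP//B3LYP-D3(BJ)/def2-SVP in the gas phase goes with the more positive charge on S6 at the transition state.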